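`C=[CH:8][NH:9][C:3](=O)[NH2:4]`

The bonds to be made and broken lie among N4, C3, C8 and N9 in `C=[CH:8][NH:9][C:3](=O)[NH2:4]>>O=[C:3]=[NH:9].C=[CH:8][NH2:4]`. A class here gathers steps in which the same bonds change; in this step a carbon-nitrogen bond forms, two carbon-nitrogen bonds break and a carbon-nitrogen single bond becomes a double bond; its fellow members are steps that start from one molecule, from a public data set, recomputed here. Membership goes by the changing bonds and by which of them share an atom, not by what else the molecule bears; the largest member has 10 non-hydrogen atoms. The reactant is a urea with a vinyl group on one nitrogen. Its carbonyl carbon C3 bears the oxygen and two nitrogens. N4 is an amino nitrogen with two hydrogens, bonded to C3 alone. N9 bears one hydrogen and stands between C3 and C8. C8 is the inner carbon of the vinyl group: it carries one hydrogen and is doubly bonded to a terminal methylene carbon. The new bond is N4-C8. N9-C8 breaks, C3-N4 breaks, and N9-C3 rises to a double bond. At the saddle point the reacting atoms C3, N4, C8 and N9 form a ring of four atoms. The reaction splits one molecule into two. One product is isocyanic acid, in which C3 now has two neighbours, the oxygen and N9, with a double bond to each, and N9 bears C3 and one hydrogen. The other is vinylamine, in which C8 now bears N4 as an amino group in the place of N9. Geometries from B3LYP-D3(BJ)/def2-SVP; on them electronic energies in the gas phase, barriers from the minimum at the reactant end of the path. 74.9 kcal/mol at M06-2X/def2-TZVP, 73.4 kcal/mol at ωB97M-V/def2-TZVP: this step's barrier moves by -1.5 kcal/mol between the two. Its class, 162 steps computed alike, has a median of -1.2 kcal/mol for that change, with eight of ten from -1.9 kcal/mol to -0.5 kcal/mol: this step lies inside that span. The barrier at ωB97M-V/def2-TZVP of a next step computed alike is estimated by its barrier at M06-2X/def2-TZVP with the class's median added, give or take 0.7 kcal/mol: the sum lay that near in eight of ten or more of the steps counted. Taken as it is, this step's barrier at M06-2X/def2-TZVP misses the one at ωB97M-V/def2-TZVP by 1.5 kcal/mol; the class's median added gives a sum of 73.7 kcal/mol, 0.3 kcal/mol away: within the allowance. The 162 steps counted include this step.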